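`C[B:7](C)[CH2:9]/[CH:8]=[CH:3]/c1ccccc1`

A phenyl ring sits on C3 and two methyl groups sit on the boron atom B7 in the reaction as drawn, `C[B:7](C)[CH2:9]/[CH:8]=[CH:3]/c1ccccc1>>C[B:7](C)[C@H:3](c1ccccc1)[CH:8]=[CH2:9]`. The step drawn here, read from left to right, is a 1,3-borotropic shift of an allylboron compound. The reactant, `C[B:7](C)[CH2:9]/[CH:8]=[CH:3]/c1ccccc1`, is a neutral organoborane with three carbon neighbours on boron: B7 bears its two methyl groups and the methylene carbon C9, and it carries no formal charge. C9 bears two hydrogens and is joined to C8, the inner carbon of an alkene. C8 bears one hydrogen, and its double bond runs to C3, the outer alkene carbon, which bears one hydrogen and the phenyl ring. That double bond is drawn with the E configuration, with C9 and the phenyl ring on opposite sides of it. Read along the chain, C9, C8 and C3 form an allyl unit with boron on the end at C9 and the phenyl ring on the end at C3. Four bonds change between the two structures. The B7-C3 bond forms and the B7-C9 bond breaks, so boron exchanges one end of the allyl unit for the other. The C9-C8 bond rises to a double bond, and the C8-C3 bond drops to a single bond. The phenyl ring stays on C3 and the methyl groups stay on B7, and the reactant and the product are isomers. The product, `[CH2:9]=[CH:8][C@H:3]([B:7](C)C)c1ccccc1`, has a terminal vinyl group, and C3 is now a stereocentre, drawn with one configuration, bearing hydrogen, the phenyl ring, the vinyl group and boron. Both barriers are electronic energies in the gas phase, counted from the reactant at its lowest located minimum, on geometries from B3LYP-D3(BJ)/def2-SVP. This step's barrier reads 18.5 kcal/mol at B3LYP/def2-SVP and 16.2 kcal/mol at B3LYP-D3(BJ)/def2-SVP, a move by -2.3 kcal/mol. Over 87 steps of the class, computed alike, that change has a median of -2.5 kcal/mol; its middle eight tenths run from -3.1 kcal/mol to -1.6 kcal/mol: this step lies inside that span. For a next step of this class computed alike: add the class's median to the barrier at B3LYP/def2-SVP and allow for 0.9 kcal/mol: in eight of ten or more of these steps the sum lay that near the barrier at B3LYP-D3(BJ)/def2-SVP. This step's own sum, 16.0 kcal/mol, misses its barrier at B3LYP-D3(BJ)/def2-SVP by 0.2 kcal/mol: within the allowance; with nothing added the two barriers lie 2.3 kcal/mol apart; this step is itself among the 87 steps counted.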